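Let us start with what stands on the board: `COC[C:9](=[C:10]=[O:5])[C:3](C)=[O:8].C[C:2]#[CH:6]>>COC[c:9]1[c:10](=[O:5])[cH:6][c:2](C)[o:8][c:3]1C`. Here C9 carries a methoxymethyl group. C9 has two neighbours in the reacting frame: C10, which is double-bonded to O5, and C3, which is double-bonded to O8. The alkyne `[CH:6]#[C:2]C` brings C2, the carbon with the methyl group, and C6, the carbon with the hydrogen. We see two bonds form, O8-C2 and C10-C6. The product as drawn has a six-membered ring holding one oxygen.

Now we make the one change: the second member has an acetoxymethyl group on C9, as in `CC(=O)OC[C:9](=[C:10]=[O:5])[C:3](C)=[O:8]`. The alkyne stays the same. C9 belongs to neither of the two new bonds, but it stands next to C10 and next to C3. A methylene carbon lies between C9 and the oxygen of each group.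

The forecaster reasoned that the group would act mainly by induction through that saturated carbon. It argued that the acyl residue would pull density off the ester oxygen. The forecaster thought a partner poorer in electrons should meet the alkyne with a slightly lower barrier. The forecaster concluded that the acetoxymethyl member would have the lower barrier by a slight margin, and it judged the two barriers to be effectively the same.

The level is ωB97M-V/def2-TZVP//B3LYP-D3(BJ)/def2-SVP in the gas phase and the energies are given in electronic energy, unless something else is named; a barrier is counted from the separated molecules. The blind forecast that the two barriers would come out about the same does not hold: the barrier in electronic energy above the separated molecules at ωB97M-V/def2-TZVP//B3LYP-D3(BJ)/def2-SVP in the gas phase for the acetoxymethyl member, 25.3 kcal/mol, is higher than that for the methoxymethyl member, 20.3 kcal/mol. On the size of the gap, the blind forecast of 0.5 kcal/mol for the gap between the two barriers in electronic energy above the separated molecules at ωB97M-V/def2-TZVP//B3LYP-D3(BJ)/def2-SVP in the gas phase came out 4.5 kcal/mol too small. The barrier in electronic energy above the separated molecules at ωB97M-V/def2-TZVP//B3LYP-D3(BJ)/def2-SVP in the gas phase of the acetoxymethyl member lies 5.0 kcal/mol above that of the methoxymethyl member.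

Now we go to the two transition states and look at them side by side, with the group on C9 in mind. The charges are IAO charges and the bond orders are of Wiberg's kind, in the IAO basis, at B3LYP-D3(BJ)/def2-SVP. C10 sits next to C9. We ask about C10-C6 and set O8-C2 beside it. C10-C6 is further along than O8-C2 at the transition state of the methoxymethyl member, and at the transition state of the acetoxymethyl member, O8-C2 is less advanced than C10-C6.

How evenly do the two forming bonds change? The synchronicity at the transition state of the acetoxymethyl member, 0.41, is smaller than that at the transition state of the methoxymethyl member, 0.47. As for the place on the path, the transition state is early in both members, and the two members are about the same in the mean share of their change in bond order that the two forming bonds have made, the charge on O8, the charge on C10 and the charge on C2, all at the transition state.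

The alkyne carbon that meets C10 is C6. There the methoxymethyl member shows -0.26 e on C6 at the transition state of the methoxymethyl member, and the acetoxymethyl member shows -0.24 e on C6 at the transition state of the acetoxymethyl member.

Then we follow the step to its end, the ring as drawn: the reaction energy in electronic energy between the separate, relaxed molecules of the two sides at ωB97M-V/def2-TZVP//B3LYP-D3(BJ)/def2-SVP in the gas phase for the acetoxymethyl member, -58.0 kcal/mol, is higher than that for the methoxymethyl member, -59.2 kcal/mol. Finally, we write a second pair of barriers on the board: the barrier in electronic energy above the separated molecules at B3LYP-D3(BJ)/def2-SVP in the gas phase for the acetoxymethyl member, 18.6 kcal/mol, is higher than that for the methoxymethyl member, 13.4 kcal/mol.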